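In the substrate, `Nc1nc[n:2]c2c(CN3C[C@H](O)[C@H](O)[C@H]3CO)cccc12`, the ring nitrogen N2 stands between a ring carbon bearing hydrogen and a fusion carbon. The ring carbon next to that fusion carbon carries a methylene group, linked to the nitrogen of a pyrrolidine ring with two hydroxyl groups and a hydroxymethyl group. The amino group stands on the carbon joined to the other ring nitrogen. In the allyl bromide, `C=C[CH2:9][Br:5]`, C9 carries Br5 and a vinyl group. The product side shows `C=C[CH2:9][n+:2]1cnc(N)c2cccc(CN3C[C@H](O)[C@H](O)[C@H]3CO)c21` and `[Br-:5]`: N2-C9 forms, C9-Br5 breaks, and the ring now bears a formal positive charge at N2.

The drawing shows a halide displacement at carbon by a pyridine-type nitrogen.

How high is the barrier of this step? And how many numbers can one saddle point carry, once the kind of energy and the zero of the count are named?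

OrbMol v2 (a neural network potential) gave the coordinates and energies. For the numbers below, gas-phase electronic energy is meant, measured from the separated molecules, unless noted. The saddle point of this step has a barrier that comes to 21.8 kcal/mol above the separated molecules, in electronic energy. A single starting conformer lies behind the barrier.

Now the kind of energy. In the treatment of low modes after Grimme, each vibration's entropy lies between that of a harmonic oscillator and that of a free rotor, closer to the rotor the softer the vibration, while zero-point energy and enthalpy stay harmonic. Here, on the scale of free energy (Grimme's treatment of low modes, 298 K, 1 atm), the barrier from the isolated molecules stands 14.7 kcal/mol higher than in electronic energy. The same saddle point then has a barrier that comes to 36.5 kcal/mol above the isolated molecules, in free energy.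

Where does the count begin? Two partners offer two zeros: the molecules apart, and the pair that they form. Taken from the pair, the saddle point has a barrier that comes to 28.4 kcal/mol above the two partners' complex, in electronic energy. Put as a gap between the zeros, counting from the complex of the two partners instead of the separated molecules puts 6.6 kcal/mol on the electronic barrier. The free-energy counterpart is a barrier that comes to 29.9 kcal/mol above the partners' complex, in free energy. The potential approximates ωB97M-V with def2-TZVPD.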